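`Br[C:5]#[N+:7][O-:8].CN(C)[C:3]#[N:4]`

The ring of atoms in which the bonds change has five members, C5, N7, O8, C3 and N4, in the reaction `Br[C:5]#[N+:7][O-:8].CN(C)[C:3]#[N:4]>>CN(C)[c:3]1[o:8][n:7][c:5](Br)[n:4]1`. One reactant is a nitrile oxide: its carbon C5 bears the bromine and is triple-bonded to N7, and N7, with a formal positive charge, is joined to O8, with a formal negative charge. The other reactant is a cyanamide: its cyano group is C3 triple-bonded to N4, and C3 bears a dimethylamino group. Two bonds form, each joining one molecule to the other: C5-N4 forms between the bromine-bearing carbon and the cyano nitrogen, and O8-C3 forms between the oxygen and the cyano carbon. These two new bonds close the five-membered ring of the product. C5-N7 and N4-C3, each triple in the reactants, drop to double bonds in that ring, and the formal charges on N7 and O8 are gone.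

This reaction's class has a card (a summary in numbers, counted over reactions of one class), which rests on 33 reactions of our own computing; each is, as drawn, a 1,3-dipolar cycloaddition of a nitrile oxide to a nitrile; all of them pair a nitrile oxide with a nitrile whose cyano group stands on a saturated carbon or an aromatic ring, a cyanoformate ester, a carbamoyl cyanide, a sulfonyl cyanide, or an N,N-disubstituted cyanamide; in all they have 8 to 11 non-hydrogen atoms. Energies are electronic energies at ωB97M-V/def2-TZVP//B3LYP-D3(BJ)/def2-SVP in the gas phase; a barrier counts from the separated molecules. 10.7 kcal/mol is the card's median barrier, and 8.6 kcal/mol to 14.1 kcal/mol holds eight of ten of its barriers. On its own members, one left out at a time, the card's estimate errs by 1.8 kcal/mol on the mean and stays within two kcal/mol for 61% of them. Without this reaction in the count the card's median, its estimate, is 10.8 kcal/mol. The barrier that the calculation finds for this reaction is 10.5 kcal/mol. Of the card's barriers eight in ten fill a range, and this one lies inside it. The estimate stands 0.3 kcal/mol too high, which is smaller than the 1.8 kcal/mol that the card errs by on the mean. At the saddle point, C5-N4: between 1.97 Å and 2.09 Å in eight of ten of the card's reactions, 2.03 Å by the card's estimate, 1.98 Å in the calculation; O8-C3: between 2.19 Å and 2.51 Å in eight of ten of the card's reactions, 2.27 Å by the card's estimate, 2.49 Å in the calculation.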